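The forecaster could see the two drawn structures, the list of bonds that change, and the level and medium of the calculation. It could see no energy, no optimised geometry and no bond order. The reactant `[CH2:2]=[CH:4]C[C@:7](N)(O)[NH:6]C` has a carbon atom C7 that bears three heteroatom groups: the methylamino nitrogen N6, a free amino group and a hydroxy group. A methylene group joins C7 to the alkene C4-C2, of which C2 is the terminal carbon. In the product `C[NH:6][CH2:2][C@@H:4]1C[C@:7]1(N)O` the methylamino group stands on C2, and C7, C4 and the methylene carbon make up a three-membered ring. Read off the drawings, C7-N6 breaks, C7-C4 forms, N6-C2 forms, and C4-C2 drops to a single bond, all in the same step.

The forecaster pictured the step as the departure of the methylamino group from a carbon whose amino and hydroxy neighbours should stabilise the positive centre left at C7. It reasoned that the alkene would capture this centre and that the departing nitrogen would then quench the far end at C2. The forecaster expected the cleavage at C7 to be the leading motion, with the alkene already approaching C7. Both partial bonds were expected to be long, in the manner of a group shift. The nitrogen was thought to arrive later than the carbon, so its new bond should be the longer of the two. From the bookkeeping of bond orders the forecaster judged that the saddle point would lie midway between reactant and product. For the barrier the forecaster weighed the stabilisation at C7 against the cost that a reorganisation of three bonds should carry, and against the charge separation that it thought would go unsupported in the absence of solvent.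

The optimised saddle point has the reacting atoms in a ring of four and carries a single imaginary frequency of 263i cm-1. Within that mode, C7-N6 makes up 98% of the stretching of the three forming and breaking bonds in the imaginary mode. The geometry can be taken bond by bond, starting with the ring closure: the calculation finds C7-C4 measuring 2.50 Å at the transition state, against C7-C4 measuring 1.53 Å at the product end of the path. The blind forecast of 2.10 Å for C7-C4 at the transition state is 0.40 Å shorter than the calculated value. The migrating nitrogen is next, and the saddle point shows N6-C2 measuring 1.53 Å. For this contact, the forecast of 2.20 Å for N6-C2 is 0.67 Å longer than the calculated value. The bond that is given up stands beside it: C7-N6 at the transition state, 2.31 Å, is longer than N6-C2, 1.53 Å.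

How far each bond has come is a matter of bond orders, and here the charges are IAO charges and the bond orders are of Wiberg's kind, in the IAO basis, at B3LYP-D3(BJ)/def2-SVP. In these terms C7-C4 has covered 11% of the way to its product bond order at the transition state, while N6-C2 has covered 88% of the way to its product bond order. For the breaking bond, C7-N6 has covered 75% of the way to its product bond order. As to the sequence, along the path C7-C4 lags behind N6-C2, and along the path C7-C4 lags behind C7-N6. The spread among the three is expressed by a synchronicity of 0.59 at the transition state, and on average the three forming and breaking bonds stand at 58% of their change in bond order at the transition state. On the place of the saddle point along the path, the blind forecast that the transition state would be central holds: the saddle point is central.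

The charge on the internal alkene carbon goes with these changes: the analysis assigns -0.12 e on C4 at the reactant end of the path and -0.53 e on C4 at the transition state.

The energies remain. For them the level is ωB97M-V/def2-TZVP//B3LYP-D3(BJ)/def2-SVP in the gas phase and the energies are given in electronic energy, unless something else is named; a barrier is counted from the minimum at the reactant end of the path. The product side comes with a reaction energy in electronic energy between the minima at the two ends of the path at ωB97M-V/def2-TZVP//B3LYP-D3(BJ)/def2-SVP in the gas phase that comes to 10.1 kcal/mol. The height of the saddle point was evaluated with three functionals on one geometry, two of which give a barrier of 63.1 kcal/mol in electronic energy above the minimum at the reactant end of the path at B3LYP-D3(BJ)/def2-SVP in the gas phase and a barrier of 68.0 kcal/mol in electronic energy above the minimum at the reactant end of the path at M06-2X/def2-TZVP//B3LYP-D3(BJ)/def2-SVP in the gas phase. The third functional yields a barrier of 67.1 kcal/mol in electronic energy above the minimum at the reactant end of the path at ωB97M-V/def2-TZVP//B3LYP-D3(BJ)/def2-SVP in the gas phase. The blind forecast of 38.0 kcal/mol for the barrier in electronic energy above the minimum at the reactant end of the path at ωB97M-V/def2-TZVP//B3LYP-D3(BJ)/def2-SVP in the gas phase lies 29.1 kcal/mol under the calculated value.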